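`C[Si](C)(C)[N:7]=[N+:6]=[N-:4].C/[CH:2]=[CH:9]/C=O>>C[Si](C)(C)[N:7]1[N:6]=[N:4][C@H:9](C=O)[C@H:2]1C`

`Fc1ccc([N:7]=[N+:6]=[N-:4])cc1.C/[CH:2]=[CH:9]/C=O>>C[C@@H:2]1[N:7](c2ccc(F)cc2)[N:6]=[N:4][C@H:9]1C=O`

The pair shown is made of two reactions of a single class: from left to right as drawn, a 1,3-dipolar cycloaddition of an azide to an alkene each time.

The alkene is the same in both reactions: a chain of four carbons in which C2 and C9 are joined by a double bond, with a methyl group on C2 and an aldehyde group on C9. The other molecule on the left-hand side is in both cases an azide, an unbranched chain of the three nitrogens N7, N6 and N4, drawn with double bonds N7-N6 and N6-N4, a positive formal charge on N6 and a negative one on N4. The right-hand side of each reaction is a single molecule with a five-membered ring of N7, N6, N4, C9 and C2. The new bonds in that ring are N7-C2 and N4-C9. C2-C9 drops to a single bond, and N7-N6 drops to a single bond as well. No connection between two atoms is gone, and the formal charges on N6 and N4 have disappeared. The one group that is changed is the group on N7. In the trimethylsilyl member it is a trimethylsilyl group, attached through its silicon; in the 4-fluorophenyl member it is a 4-fluorophenyl group, attached through a ring carbon, with the fluorine on the ring carbon opposite. On both sides this group sits directly on N7, an atom whose bonds change. On the left-hand side N7 is an end of the azide chain; on the right-hand side it is a ring atom bonded to N6 and C2.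

What is compared throughout is the electronic reaction energy in the gas phase; the same structures, those optimised at B3LYP-D3(BJ)/def2-SVP, are used at both levels; one definition serves both members: right-hand side less left-hand side, taken between the separate, relaxed molecules of the two sides; lower means more negative or less positive, and a lower member is named only where the two differ by more than 1.0 kcal/mol. Taken at B3LYP/def2-SVP, the reaction energy is -8.5 kcal/mol in the trimethylsilyl member's case and -15.4 kcal/mol in the 4-fluorophenyl member's: a difference of 6.9 kcal/mol, and the 4-fluorophenyl member lies lower. For the reaction energy at B3LYP-D3(BJ)/def2-SVP the calculation returns -17.3 kcal/mol for the trimethylsilyl member and -23.2 kcal/mol for the 4-fluorophenyl member; the 4-fluorophenyl member's reaction energy is the lower of the two, by 5.9 kcal/mol. On paper, the 4-fluorophenyl member's reaction forwards and the trimethylsilyl member's backwards add up to an exchange, whose energy is the 4-fluorophenyl member's reaction energy less the trimethylsilyl member's. The step from B3LYP/def2-SVP to B3LYP-D3(BJ)/def2-SVP changes the reaction energy of the trimethylsilyl member by -8.8 kcal/mol and that of the 4-fluorophenyl member by -7.8 kcal/mol; that takes the difference from -6.9 kcal/mol to -5.9 kcal/mol: a change of 1.0 kcal/mol. Within the class (490 counted pairs from 505 reactions), one reaction energy shifts by 7.2 kcal/mol and a pair's difference by 0.7 kcal/mol (median sizes); in eight pairs out of ten the difference changes by 1.2 kcal/mol at most; a lower member is named at B3LYP/def2-SVP in 353 pairs; at B3LYP-D3(BJ)/def2-SVP that member stays lower in 310, gives way in none, and the call is too close in 43; this pair was itself counted. For one more pair from the class, estimate the difference at B3LYP-D3(BJ)/def2-SVP by the one at B3LYP/def2-SVP; eight times out of ten the two lie within 1.2 kcal/mol; of the 353 ranked pairs the ranking survives in 310; the 0.7 kcal/mol of a difference compares with 7.2 kcal/mol for a reaction energy on its own: at least double; whether either level is right in itself, these counts do not say. This pair's own difference changes by 1.0 kcal/mol between the two settings, within the rule's 1.2 kcal/mol; the 4-fluorophenyl member stays the lower member, at B3LYP/def2-SVP and at B3LYP-D3(BJ)/def2-SVP.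

How often such an estimate holds was counted on some computed cases of the class; for further cases it may hold less often.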